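Question: for the cycloaddition of the azide `N#CCN=[N+]=[N-]` to the acrylamide `C=CC(=O)N(C)C`, follow the bond changes along the reaction path and state where the transition state lies and what the climb costs.

Begin at the reactant end, where the two partners are still separate molecules. With labels the azide is `N#CC[N:9]=[N+:7]=[N-:4]`. N9 carries the cyanomethyl group, N7 is the central nitrogen with the formal positive charge, and N4 is the terminal nitrogen with the formal negative charge. The alkene partner is `CN(C)C(=O)[CH:3]=[CH2:8]`. C3 is the carbon that bears the dimethylamide group, and C8 is the methylene end of the double bond.

The product is `CN(C)C(=O)[C@@H:3]1[N:9](CC#N)[N:7]=[N:4][CH2:8]1`, a ring of five atoms built from N9, N7, N4, C8 and C3. Reading the two sides against each other gives the list of changes. N9-C3 forms, so the substituted nitrogen ends up next to the carbon with the amide group. N4-C8 forms, joining the terminal nitrogen to the methylene end. C3-C8 drops to a single bond, and so does N9-N7, while N7 and N4 remain doubly bonded in the drawn product and both formal charges are gone. In the transition state the reacting atoms form a ring of five atoms, and the amide carbonyl group is s-cis to the reacting C3-C8 double bond.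

Three things are open. Does the ring close in a single pass or through an intermediate? Where on the path does the transition state stand? How high is it?

To speak of energies and of bond progress, two conventions are needed. For the energies, unless something else is named, an energy here is an electronic energy at B3LYP-D3(BJ)/def2-SVP in the gas phase, and a barrier is counted from the complex of the two partners. For the electronic structure, the charges are IAO charges and the bond orders are of Wiberg's kind, in the IAO basis.

On the number of passes, the path runs in one stage.

Now walk along that path, watching the two gaps between nitrogen and carbon. Near the start of the stretch, at 2% of the stretch of the path in which the bonds change the electronic energy at B3LYP-D3(BJ)/def2-SVP in the gas phase is 7.8 kcal/mol above the complex of the two partners, with N9-C3 at 2.61 Å (bond order 0.05), N4-C8 at 2.54 Å (0.06).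

The next thing to look for is the top of the profile. According to the calculation, the transition state lies at 45% of the stretch of the path in which the bonds change, and judged by how far the bond changes have come, the transition state is early.

A point just beyond the top lets the reader see how the two new contacts stand there: at 49% of the stretch of the path in which the bonds change the electronic energy at B3LYP-D3(BJ)/def2-SVP in the gas phase is 18.5 kcal/mol above the complex of the two partners, with N9-C3 at 2.16 Å (bond order 0.35), N4-C8 at 1.99 Å (0.48).

How does each of the two new bonds proceed through its own change? For the bond at the substituted ends, N9-C3 reaches half of its change at 60% of the stretch of the path in which the bonds change. For the bond at the unsubstituted ends, N4-C8 reaches half of its change at 51% of that stretch.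

There remains the height of the climb. The path's own profile has a barrier of 18.7 kcal/mol in electronic energy above the complex of the two partners at B3LYP-D3(BJ)/def2-SVP in the gas phase. A single-point energy on the same geometries yields a barrier of 22.5 kcal/mol in electronic energy above the complex of the two partners at ωB97M-V/def2-TZVP//B3LYP-D3(BJ)/def2-SVP in the gas phase.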